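The forecaster thought first of the ring that should close in `COc1ccccc1[C:2]#[N+:1][O-:3].Cl[CH:8]=[CH2:6]>>COc1ccccc1[C:2]1=[N:1][O:3][C@@H:8](Cl)[CH2:6]1`. As drawn, from left to right, this step is a 1,3-dipolar cycloaddition of a nitrile oxide to an alkene. Partner A is `COc1ccccc1[C:2]#[N+:1][O-:3]`, which bears N1, C2 and O3, and partner B is `[CH2:6]=[CH:8]Cl`, which bears C6 and C8.

What must change can be read off the drawing. Two bonds form, C2-C6 and O3-C8, and C2, N1, O3, C8 and C6 end up in one ring of five atoms. The triple bond C2-N1 drops to a double bond, and C6-C8 drops to a single bond. The chlorine stays on C8, and the aryl ring with its methoxy group stays on C2.

What should one look for next? The forecaster reasoned that a step in which no bond would break outright should release a great deal of energy. It reasoned that the saddle point should therefore come early, with both new bonds still long. The forecaster thought that the two new bonds should be unequal. It expected a larger orbital coefficient at the methylene end C6 to pair with C2, and it expected C2-C6 to be the shorter of the two. O3-C8 would be the longer one, in the forecaster's view. The aryl group on C2 should raise the barrier slightly by conjugating with the dipole, and the chlorine should deactivate only mildly. Counting from the complex of the two partners should add a little as well. The forecaster inferred one figure for the barrier and one length for each forming bond.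

Now to the calculation. Is there a saddle point that links the two ends? The optimised structure has a single imaginary frequency of 414i cm-1, and along the path the bonds change in one stage. What moves in that mode? Of the stretching of the two forming bonds in the imaginary mode, C2-C6 makes up 65%.

How long are the forming bonds at that point? One of them comes to C2-C6 at 2.15 Å at the transition state. The forecast of 2.18 Å for C2-C6 was 0.03 Å too long, which counts as a hit. The other comes to O3-C8 at 2.35 Å. The forecast of 2.45 Å for O3-C8 was 0.10 Å too long, which counts as a hit. The closed ring has C2-C6 at 1.52 Å at the product end of the path and O3-C8 at 1.39 Å.

The next measure is the bonding itself, and here the charges are IAO charges and the bond orders are of Wiberg's kind, in the IAO basis, at B3LYP-D3(BJ)/def2-SVP. The forming bonds stand with C2-C6 with a bond order of 0.34 at the transition state and O3-C8 with a bond order of 0.22. The bonds already present stand with C2-N1 with a bond order of 2.03, C6-C8 with a bond order of 1.62 and N1-O3 with a bond order of 1.42. How far along the path is that? C2-C6 stands at 34% of its change in bond order, and O3-C8 stands at 21% of its change in bond order. On average the two forming bonds stand at 28% of their change in bond order. The blind forecast that the transition state would be early holds: the transition state is early.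

Does charge pass between the partners at that point? The calculation shows a net charge of -0.02 e on partner A at the transition state and a net charge of 0.02 e on partner B at the transition state.

What remains is the cost. The level is ωB97M-V/def2-TZVP//B3LYP-D3(BJ)/def2-SVP in the gas phase, the energies are given in electronic energy and a barrier is counted from the complex of the two partners, unless something else is named. What do the bending of the partners and their attraction come to? The 18.9 kcal/mol of electronic energy to distort partner A, the 4.7 kcal/mol of electronic energy to distort partner B and the electronic interaction energy of -13.4 kcal/mol between them add up to the barrier of 10.2 kcal/mol in electronic energy above the separated molecules at B3LYP-D3(BJ)/def2-SVP in the gas phase.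

How does the whole step stand in energy? Between its ends lies a reaction energy that comes to -44.8 kcal/mol in electronic energy between the minima at the two ends of the path at ωB97M-V/def2-TZVP//B3LYP-D3(BJ)/def2-SVP in the gas phase. How high is the climb from the complex? The calculation arrives at a barrier that comes to 19.3 kcal/mol in electronic energy above the complex of the two partners at ωB97M-V/def2-TZVP//B3LYP-D3(BJ)/def2-SVP in the gas phase. The blind forecast of 14.0 kcal/mol for the barrier in electronic energy above the complex of the two partners at ωB97M-V/def2-TZVP//B3LYP-D3(BJ)/def2-SVP in the gas phase was 5.3 kcal/mol too low.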